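`C[C:7]([CH3:8])=[C:6](C)[CH-:4][N+:10]#[C:5]C#N>>C[C:7](=[CH2:8])/[C:6](C)=[CH:4]\[N:10]=[CH:5]\C#N`

`CCC[C:5]#[N+:10][CH-:4][C:6](C)=[C:7](C)[CH3:8]>>CCC/[CH:5]=[N:10]/[CH:4]=[C:6](/C)[C:7](C)=[CH2:8]`

The two reactions drawn here belong to one class: read from left to right, each is a [1,6] shift of hydrogen from a methyl group, cis to the dipole on the far carbon of the vinyl group, to the nitrile carbon of a C-vinyl nitrile ylide, giving a 2-azatriene.

Same in both the cyano member (top) and the propyl member (bottom): a chain running C5, N10, C4, C6, C7, C8. N10 carries the formal plus charge and sits in a triple bond to C5. C4 carries the formal minus charge and one hydrogen. C6 bears one methyl group and C7 bears two; one of those two is C8, the carbon that holds H8.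

Bond changes, identical for both: H8-C5 forms and H8-C8 breaks, so H8 passes from one end of the chain to the other. Along the chain, C8-C7 rises to a double bond, C7-C6 drops to a single bond and C6-C4 rises to a double bond. The nitrile triple bond is drawn as a double bond in the product, and the formal charges are gone.

The one changed group sits on C5: a cyano group in the cyano member, a propyl group in the propyl member. C5 takes the new bond to the former H8, so this group stands directly on a reacting atom.

Each product is an uncharged open chain: a methylene end at C8, methyl groups on C7 and C6, one hydrogen on C4, and on C5 the hydrogen H8 beside the cyano group or the propyl group.

The geometries come from the gas phase for both media; the numbers compared are electronic energies at B3LYP-D3(BJ)/def2-SVP; no lower barrier is named where the two lie within 1.0 kcal/mol; either member's barrier starts from the reactant at its lowest located minimum. For the cyano member the barrier in the gas phase is 13.9 kcal/mol, for the propyl member it is 11.0 kcal/mol; the propyl member's is the lower by 2.9 kcal/mol. In a conductor-like polarizable continuum model of toluene the barrier is 14.7 kcal/mol for the cyano member and 11.7 kcal/mol for the propyl member; between the two lies a gap of 3.0 kcal/mol, the propyl member being the lower. Between the gas phase and the conductor-like model of toluene the two barriers move by +0.8 kcal/mol (the cyano member) and +0.7 kcal/mol (the propyl member); the propyl member's barrier less the cyano member's makes a gap of -2.9 kcal/mol before the change and of -3.0 kcal/mol after, a move of 0.1 kcal/mol. For the 123 pairs counted in this class, which 113 reactions make up, the sizes of the moves have these medians: 0.6 kcal/mol for a barrier, 0.1 kcal/mol for a gap; for eight of ten gaps the move is 0.3 kcal/mol or less; where the gap is called in the gas phase, in 40 pairs, the order holds in the conductor-like model of toluene in 35, turns in none and is too close to call in 5; the class's count takes in this pair too. For a further pair of this class, the gap in the conductor-like model of toluene is usually found within 0.3 kcal/mol of the gap in the gas phase; the barriers themselves move at least twice as far: 0.6 kcal/mol in the median against 0.1 kcal/mol; what is counted is what the change of medium does to a pair's gap, not the error of the continuum model. For this pair the gap's move is 0.1 kcal/mol: within the 0.3 kcal/mol that covers eight cases of ten; and the order stands: the lower barrier is the propyl member's in the gas phase and in the conductor-like model of toluene.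

How often such an estimate holds was counted on some computed cases of the class; for further cases it may hold less often.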